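Bonds to track in `C[Si](C)(C)C[C-:4]([N+:8]#[C:2]C)[C:9](C)=[O:5]>>C[Si](C)(C)C[c:4]1[n:8][c:2](C)[o:5][c:9]1C`: C2-O5 is the new bond, and the drawing has no bond breaking outright. On the left, C4 carries the negative charge and N8 the positive one. C4 also holds the trimethylsilylmethyl group, C2 a methyl group, and C9 a methyl group and the carbonyl oxygen O5. On the right, both formal charges are gone and the product has a five-membered ring with one oxygen and one nitrogen. Reading the two drawings against each other, C9-O5 drops to a single bond and C4-C9 rises to a double bond. C2-N8 is drawn triple on the left and double on the right.

The step drawn here, read from left to right, is a ring closure of a C-acyl nitrile ylide to an oxazole.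

The saddle point and the minima on both sides were optimised at B3LYP-D3(BJ)/def2-SVP in the gas phase. Every other level in these notes is a single point on those geometries. Two things are open. How high is the barrier to closing C2-O5? And what does each change of level do to that number? Convention for these notes: energies are given in electronic energy at B3LYP-D3(BJ)/def2-SVP in the gas phase, unless something else is named, and a barrier is counted from the reactant at its lowest located minimum.

Shifts go down on the page before the barriers, with the level that shares its functional name with the geometry's own level at the top. In the calculation, going from B3LYP-D3(BJ)/def2-SVP to B3LYP/6-31G(d)//B3LYP-D3(BJ)/def2-SVP, in electronic energy in the gas phase, moves the barrier, counted from the reactant at its lowest located minimum, by 0.2 kcal/mol, which counts as about the same (this shift includes the effect of dropping the dispersion correction). For the second of the other levels, going from B3LYP-D3(BJ)/def2-SVP to PBE0-D3(BJ)/def2-TZVP//B3LYP-D3(BJ)/def2-SVP, in electronic energy in the gas phase, moves the barrier, counted from the reactant at its lowest located minimum, by 0.3 kcal/mol, which counts as about the same. For the third, going from B3LYP-D3(BJ)/def2-SVP to ωB97X-D/def2-TZVP//B3LYP-D3(BJ)/def2-SVP, in electronic energy in the gas phase, moves the barrier, counted from the reactant at its lowest located minimum, by 0.6 kcal/mol, which counts as about the same.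

For the computed barriers themselves, keeping the structures of the saddle point and of the minima on both sides as B3LYP-D3(BJ)/def2-SVP gave them, the barrier in electronic energy above the reactant at its lowest located minimum in the gas phase is 5.2 kcal/mol at B3LYP-D3(BJ)/def2-SVP, 5.4 kcal/mol at B3LYP/6-31G(d), 4.9 kcal/mol at PBE0-D3(BJ)/def2-TZVP and 4.6 kcal/mol at ωB97X-D/def2-TZVP.

Now the whole step, left side against right side, in the same order of levels. The calculation gives the step a reaction energy in electronic energy between the separate, relaxed molecules of the two sides at B3LYP-D3(BJ)/def2-SVP in the gas phase that comes to -41.6 kcal/mol. Next comes a reaction energy in electronic energy between the separate, relaxed molecules of the two sides at B3LYP/6-31G(d)//B3LYP-D3(BJ)/def2-SVP in the gas phase that comes to -43.5 kcal/mol. After that comes a reaction energy in electronic energy between the separate, relaxed molecules of the two sides at PBE0-D3(BJ)/def2-TZVP//B3LYP-D3(BJ)/def2-SVP in the gas phase that comes to -47.2 kcal/mol. The fourth entry for my notes is a reaction energy in electronic energy between the separate, relaxed molecules of the two sides at ωB97X-D/def2-TZVP//B3LYP-D3(BJ)/def2-SVP in the gas phase that comes to -48.0 kcal/mol.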